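`C[C:5](/[CH:9]=[CH:3]/Oc1ccccc1)=[N+:6]=[N-:1]`

Take the drawing and read it with me, starting from the groups. What sits on C3? A phenoxy group and one hydrogen, and C3 is joined by a double bond to C9. C9 carries one hydrogen and links to C5. C5 bears a methyl group and the diazo unit, which runs through N6 to the terminal N1. Here is the whole change: `C[C:5](/[CH:9]=[CH:3]/Oc1ccccc1)=[N+:6]=[N-:1]>>C[C:5]1=[CH:9][C@@H:3](Oc2ccccc2)[N:1]=[N:6]1`.

As drawn, from left to right, this step is a 1,5-electrocyclisation of a vinyldiazo compound to a 3H-pyrazole.

What has to happen? C3-N1 forms, and it is the one new bond. The product's ring holds five atoms. Now follow the double bonds: C3-C9 drops to a single bond, C9-C5 rises to a double bond, and C5-N6 drops to a single bond. That leaves you with some open questions. How long is the new bond at the saddle point? How far has it come there? Do the other bonds shift at a matching pace?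

Take the length. The calculation has C3-N1 at 2.30 Å at the transition state, set against C3-N1 at 1.49 Å at the product end of the path.

And the progress? Charges are IAO charges and bond orders are Wiberg bond orders in the IAO basis, at B3LYP-D3(BJ)/def2-SVP. C3-N1 stands at 33% of its change in bond order at the transition state, and the transition state is early.

Now walk along the carbon chain, where the optimised structure has C3-C9 with a bond order of 1.38 at the transition state and C9-C5 with a bond order of 1.44. Toward the nitrogens, you find C5-N6 with a bond order of 1.20 and N6-N1 with a bond order of 2.11.

Does charge pass between the two atoms that bond? The reactant has 0.03 e on C3 at the reactant end of the path and -0.16 e on N1. The saddle point has 0.01 e on C3 at the transition state and -0.14 e on N1.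

So how high is the climb, and where does the step end? The level is PBE0-D3(BJ)/def2-SVP//B3LYP-D3(BJ)/def2-SVP in the gas phase, the energies are given in electronic energy and a barrier is counted from the reactant at its lowest located minimum, unless something else is named. The path has a single stage. The climb comes out as a barrier of 24.8 kcal/mol above the reactant at its lowest located minimum, in electronic energy at PBE0-D3(BJ)/def2-SVP//B3LYP-D3(BJ)/def2-SVP in the gas phase. The step ends with a -6.8 kcal/mol reaction energy between the reactant and the product, each at its lowest located minimum, in electronic energy at PBE0-D3(BJ)/def2-SVP//B3LYP-D3(BJ)/def2-SVP in the gas phase.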